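Notes on the dichloroketene and butanal step, for later use. Start with what sits where. In `O=[C:7]=[C:9](Cl)Cl`, C9 carries two chlorine atoms and a double bond to C7, and C7 carries a double bond to a terminal oxygen, so C7 has two neighbours and two double bonds. In `CCC[CH:2]=[O:1]`, C2 carries one hydrogen, a propyl chain and a double bond to O1, and O1 has no other neighbour. C7 and C9 bear no hydrogen, and the hydrogen on C2 stays on C2 in the product.

The reaction as drawn is `O=[C:7]=[C:9](Cl)Cl.CCC[CH:2]=[O:1]>>CCC[C@@H:2]1[C:9](Cl)(Cl)[C:7](=O)[O:1]1`.

Now the bookkeeping, atom by atom. In the product, C9 has four single bonds: two to chlorine, one to C7 and one to C2. C7 has the terminal oxygen still doubly bonded, a single bond to C9 and a single bond to O1. C2 has its hydrogen, its propyl chain, O1 and C9, four different neighbours, so it is a stereocentre, and the drawing gives one configuration. O1 has single bonds to C2 and C7. Tracing those connections runs from C2 to C9 to C7 to O1 and back to C2, so a ring closes.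

The product is a four-membered lactone, with three ring carbons and one ring oxygen. Two bonds form, C9-C2 and C7-O1. C9-C7 drops to a single bond, and C2-O1 drops to a single bond. The double bond to the terminal oxygen, both carbon-chlorine bonds and the propyl chain appear on both sides of the arrow. No atom carries a formal charge on either side. What the drawing leaves open is how high the barrier to this change is.

Energies are electronic, at B3LYP-D3(BJ)/def2-SVP; the barrier is counted from the complex of the two partners; each number in a solvent rests on single points at the gas-phase geometries and is set against the gas phase; 0.5 kcal/mol or less counts as about the same. The calculation finds a barrier of 22.6 kcal/mol in the gas phase. Acetonitrile lowers the barrier by 3.5 kcal/mol in the conductor-like model and lowers it by 4.8 kcal/mol in SMD. Toluene lowers the barrier by 1.8 kcal/mol in the conductor-like model and lowers it by 2.4 kcal/mol in SMD. Of the two solvents in the conductor-like model, acetonitrile gives the lower barrier, by 1.7 kcal/mol. By charge is meant the IAO charge. The labelled atoms are, as drawn, C2 and O1 of the aldehyde and C7 and C9 of the ketene; C9-C2 forms, C7-O1 forms, C9-C7 drops to a single bond and C2-O1 drops to a single bond. Signs aside, the labelled atoms bear 0.15 e less charge at the transition state than at the reactant end of the path. In every 100 steps computed alike whose labelled atoms bear over 0.10 e less charge, signs aside, at the transition state, acetonitrile in the conductor-like model lowers the barrier in 31, raises it in 33 and leaves it about the same in 36: this step belongs to the 31 with the lower barrier; in SMD acetonitrile lowers this step's barrier.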